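Student: Where along the path does this molecule let go of its carbon monoxide, and how high is the climb?

Start with what the drawing shows. The reactant is `NC(=O)C(=O)CC(=O)O`, with labels `N[C:8](=O)[C:3](=[O:9])[CH2:5][C:7](O)=[O:2]`. The ketone carbon C3 carries its oxygen O9 and sits between two carbon neighbours. On one side is C8, the carbonyl carbon of a primary amide group. On the other side is the methylene C5, which leads on to C7, the carbon of a carboxylic acid group whose carbonyl oxygen is O2. The products are `[C-:3]#[O+:9]` and `[CH2:5]=[C:7](O)[O:2][C:8](N)=O`. Comparing the two sides of the equation tells you what must happen. C8-C3 breaks and C5-C3 breaks, which sets C3 and O9 free as a molecule of their own. C8-O2 forms, so the amide carbon ends up on the former acid oxygen. In the drawing, C3-O9 rises to a triple bond, C7-O2 drops to a single bond and C5-C7 rises to a double bond, leaving C5 as a terminal alkene carbon. The atoms O2, C7, C5, C3 and C8 make up a ring of five at the transition state, and O9 stays outside it.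

A forecaster who saw only these structures tried to run the step by thought alone. The forecaster reasoned that O2 would act as the nucleophile and C8 as the electrophile. It reasoned that the five-membered arrangement should let O2 reach C8 easily, so the new carbon-oxygen bond would develop while both bonds to C3 were still largely intact. Only then, the forecaster thought, would C8-C3 and C5-C3 lengthen as a pair, which would give a single saddle with two recognisable stages. The forecaster judged the step to be demanding, because carbon monoxide should leave poorly and because the transition state would carry charge separation with no solvent to relieve it. With the new bond formed and the cleavages only partly advanced, the forecaster expected a saddle point midway between the two ends.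

Now walk the path. Two conventions are needed for that: unless something else is named, an energy here is an electronic energy at B3LYP-D3(BJ)/def2-SVP in the gas phase, and a barrier is counted from the minimum at the reactant end of the path, and the bond orders are of Wiberg's kind, in the IAO basis.

Look at the start of the stretch, and keep your eye on the gap between O2 and C8 and on the two bonds that hold C3. There, 2% into the stretch of the path in which the bonds change, the electronic energy at B3LYP-D3(BJ)/def2-SVP in the gas phase stands at 22.2 kcal/mol above the minimum at the reactant end of the path; C8-O2 is 2.18 Å long (bond order 0.07), C8-C3 is 1.59 Å long (0.86), C5-C3 is 1.58 Å long (0.91).

Next go to the top of the profile and look at the same three contacts again. At that place, 53% into that stretch the energy stands at 67.1 kcal/mol; C8-O2 is 1.64 Å long (bond order 0.57), C8-C3 is 1.91 Å long (0.47), C5-C3 is 2.13 Å long (0.35). Where does the saddle point lie? The transition state comes at 53% of the stretch of the path in which the bonds change.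

How high is the climb, then? The path has a 67.1 kcal/mol barrier in electronic energy above the minimum at the reactant end of the path at B3LYP-D3(BJ)/def2-SVP in the gas phase. A single-point energy on the same geometries yields a 67.6 kcal/mol barrier in electronic energy above the minimum at the reactant end of the path at ωB97M-V/def2-TZVP//B3LYP-D3(BJ)/def2-SVP in the gas phase.

What remains is to set the forecast against these results. On the height, the blind forecast of 52.0 kcal/mol for the barrier in electronic energy above the minimum at the reactant end of the path at B3LYP-D3(BJ)/def2-SVP in the gas phase lies 15.1 kcal/mol under the calculated value. The blind forecast that the transition state would be central holds: judged by how far the bond changes have come, the transition state is central. As for the sequence of the bonds, the forecast that C8-O2 would change before C5-C3 along the path has the numbers leaning against it: the bond orders at the saddle point put C5-C3 slightly ahead, though not by enough on every measure for a firm call. Regarding the overall form of the path, the forecast that the path would run in two stages does not hold: along the path the bonds change in one stage.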